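Bonds to settle in `COC(=O)[CH:6]=[N+:1]=[N-:9].CCN(C)[C:3]#[N:7]>>CCN(C)[C:3]1=[N:7][N:9]=[N:1][C@@H:6]1C(=O)OC`: two form, C6-C3 and N9-N7, while C6-N1 drops to a single bond and C3-N7 drops to a double bond. As drawn, from left to right, this step is a 1,3-dipolar cycloaddition of a diazo compound to a nitrile. No bond is gone outright: every atom pair joined on the left is still joined on the right.

Left side, first molecule: methyl diazoacetate. Its chain of C6, N1 and N9 is drawn with two double bonds, a formal plus on the central N1 and a formal minus on the terminal N9. C6 carries one hydrogen and the methyl ester group. Left side, second molecule: a cyanamide. C3 is the carbon of the cyano group, triply bonded to N7, and its other bond goes to an amine nitrogen bearing one ethyl and one methyl group.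

Right side: one neutral molecule, with no formal charges drawn. Its ring has five atoms, C3, N7, N9, N1 and C6, three nitrogens and two carbons. The amine nitrogen stands on C3 and the methyl ester group on C6. C6 is now a stereocentre, drawn with one defined configuration. N7, the bare end of the cyano group on the left, is bonded to C3 and N9 on the right.

Reaction energies are differences between the separate, relaxed molecules of the two sides; all energies are electronic energies in the gas phase; both levels are run on one set of geometries, from B3LYP-D3(BJ)/def2-SVP. This step's reaction energy is -16.9 kcal/mol at B3LYP-D3(BJ)/def2-SVP and -18.9 kcal/mol at ωB97M-V/def2-TZVP: the reaction energy shifts by -2.0 kcal/mol. For this class (63 counted steps), the median shift is -2.8 kcal/mol, with eight of ten between -4.2 kcal/mol and -0.4 kcal/mol; this step, one of those counted, lies inside that span. With a further step of this class in hand, the reaction energy at ωB97M-V/def2-TZVP is estimated as the one at B3LYP-D3(BJ)/def2-SVP less 2.8 kcal/mol; the margin is 2.4 kcal/mol, that span's farthest reach from its median; it is the shift's spread that the margin measures: how near either level comes to the true value is another matter. For this step the rule yields -16.9 kcal/mol less 2.8 kcal/mol, that is -19.7 kcal/mol; at ωB97M-V/def2-TZVP the calculation gives -18.9 kcal/mol; 0.8 kcal/mol apart, inside the margin.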